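What could the forecaster see, and what not? It saw the two drawn structures, the list of bonds that change, and the method and medium of the calculation. It saw no energy, no distance and no bond order.

What do the structures show? The reactant is `N/C=[CH:4]\[C-:3]=[NH2+:2]`, the product `NC=[C:4]=[CH:3][NH2:2]`. In the reactant C3 is drawn with a negative formal charge, bonded to C4 and doubly bonded to N2, which carries the positive formal charge. H4 is bonded to C4. In the product the former H4 is bonded to C3, both formal charges are gone, and C4 stands between two double bonds. C4-H4 breaks and C3-H4 forms. N2-C3 drops to a single bond, and C3-C4 rises to a double bond. C3, C4 and H4 make up a ring of three atoms at the saddle point.

How did the forecaster picture the reactant? The forecaster pictured C3 as a carbene centre that takes up the lone pair of the neighbouring amino nitrogen. To the forecaster the step was a shift of hydrogen from the adjacent carbon onto that carbene carbon.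

How did it reason toward the barrier? The forecaster reasoned that a plain carbene would shift hydrogen almost without resistance. It reasoned that the nitrogen lone pair should take away much of the pull of C3 on the hydrogen. The forecaster argued that the bond from H4 to a doubly bonded carbon should be strong, and that the three-centre arrangement should cost energy while the pi system would have to twist toward the allene. It thought that the other amino group should make C4 reluctant to give up H4 as a formal hydride. The forecaster concluded that these effects would put the barrier above that of a plain carbene shift.

Where did it place the hydrogen? The forecaster expected H4 to bridge C3 and C4 with two partial bonds of close to equal length, and it expected the forming one to be slightly the shorter. It reasoned that a stabilised carbene and a favoured product should together give a central transition state.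

What does the saddle point look like? The calculation gives C4-H4 at 1.33 Å and C3-H4 at 1.31 Å at the transition state. For what comes next, by bond order is meant the Wiberg bond order in the IAO basis, by charge the IAO charge, at B3LYP-D3(BJ)/def2-SVP on the data set's geometries. On the two bonds to H4: C4-H4 has made 55% of its change in bond order at the transition state, and C3-H4 has made 49% of its change in bond order. The calculation gives a bond order of 1.30 for N2-C3 and a bond order of 1.56 for C3-C4. The charges come out as -0.16 e on C3, -0.16 e on C4 and 0.23 e on H4.

How high is the barrier? A word on conventions: energies are given in electronic energy at B3LYP-D3/TZVP in the gas phase, unless something else is named, and a barrier is counted from the reactant as the data set optimised it on its own. The saddle point and the energies, at B3LYP-D3/TZVP, come from the RGD1 data set, which assigned the saddle point to this reaction with a trained classifier and reports no path followed from it at a DFT level; ours, on the data set's geometries, are the bond orders and charges, at B3LYP-D3(BJ)/def2-SVP. The data set lists this step in the opposite direction: the side told here as the reactant is the one that it lists as the product, and the barrier told here is counted from the data set's own energies of the saddle point and of that side. The calculation gives a barrier of 50.9 kcal/mol in electronic energy at B3LYP-D3/TZVP in the gas phase (above the reactant as the data set optimised it on its own). Between the two sides it gives a -5.6 kcal/mol reaction energy in electronic energy at B3LYP-D3/TZVP in the gas phase (between the molecules of the two sides, each as the data set optimised it on its own). For the back reaction it gives a reverse barrier of 56.5 kcal/mol in electronic energy at B3LYP-D3/TZVP in the gas phase (above the product as the data set optimised it on its own).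

What became of each item? On the breaking bond: the blind forecast of 1.36 Å for C4-H4 at the transition state came out 0.03 Å too long, which counts as a hit. On the forming bond: the forecast of 1.32 Å for C3-H4 came out 0.01 Å too long, which counts as a hit. On the position of the saddle point: the blind forecast that the transition state would be central holds: the transition state is central. On the barrier: the blind forecast of 28.0 kcal/mol for the barrier in electronic energy at B3LYP-D3/TZVP in the gas phase (above the reactant as the data set optimised it on its own) came out 22.9 kcal/mol too low.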